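`C[CH2:1][CH:9](N)[C:6](C)(C)[O:5]N`

C6-C1 and C9-O5 have to form, and C9-C1 and C6-O5 have to break, in this reaction: `C[CH2:1][CH:9](N)[C:6](C)(C)[O:5]N>>C[CH2:1][C:6](C)(C)[CH:9](N)[O:5]N`. The class of this step gathers steps that start from one molecule, drawn from two public data sets and recomputed at one level, in each of which, as here, a carbon-carbon bond forms, a carbon-oxygen bond forms, a carbon-carbon bond breaks and a carbon-oxygen bond breaks. The sorting looks at the changing bonds and at which of them share an atom, at nothing beyond in the molecule; the members hold up to 10 non-hydrogen atoms.

The starting material is a short open chain with no ring in it. C1 is a methylene carbon: it bears a methyl group and two hydrogens, and its remaining bond goes to C9. C9 carries one hydrogen and an amino group, and it is bonded to C6. C6 bears no hydrogen: its other three partners are two methyl groups and the oxygen O5. O5 is bonded to C6 on one side and to the nitrogen of a second amino group on the other. The reacting atoms are C1, C9, O5 and C6, and at the saddle point they form a ring of four atoms. New in the product is an ethyl group on C6, made up of C1 and its methyl group, which leaves C6 with four carbon partners and no oxygen. C9 now bears O5 beside its own amino group and its hydrogen, so one carbon holds both a nitrogen and an oxygen.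

In this class one molecule passes through the saddle point; level, geometries and harmonic frequencies: B3LYP-D3(BJ)/def2-SVP, gas phase; both barriers count from the minimum at the reactant end of the path. To the electronic barrier is added the change in zero-point energy, the energy that a molecule's vibrations keep even at absolute zero. This step has an electronic barrier of 77.6 kcal/mol; with zero-point energy it stands at 73.1 kcal/mol: a correction of -4.5 kcal/mol. Over 92 counted steps of the class: a median correction of -4.3 kcal/mol, -5.2 kcal/mol to -3.1 kcal/mol for four in five; this step's correction lies inside that range. On a further step of the class take 4.3 kcal/mol off the electronic barrier and keep a margin of 1.2 kcal/mol: that held in at least four of five counted steps. 77.6 kcal/mol less 4.3 kcal/mol leaves 73.3 kcal/mol; computed: 73.1 kcal/mol; the gap, 0.2 kcal/mol, lies inside the margin. This step's electronic barrier is better taken from ωB97M-V/def2-TZVP, which on the same geometries gives 85.7 kcal/mol.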